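`C[Si](C)(C)[N:2]=[N+:1]=[N-:3].N#C[C:4](C#N)=[CH2:9]>>C[Si](C)(C)[N:2]1[N:1]=[N:3][CH2:9][C:4]1(C#N)C#N`

`Clc1ccc([N:2]=[N+:1]=[N-:3])cc1.N#C[C:4](C#N)=[CH2:9]>>N#C[C:4]1(C#N)[N:2](c2ccc(Cl)cc2)[N:1]=[N:3][CH2:9]1`

The two reactions drawn here belong to one class: read from left to right, each is a 1,3-dipolar cycloaddition of an azide to an alkene.

Single change: the group on N2. The trimethylsilyl member has a trimethylsilyl group there, with silicon bonded straight to N2 and carrying three methyl groups. The 4-chlorophenyl member has a 4-chlorophenyl group there, a benzene ring joined to N2 through one ring carbon, with chlorine on the ring carbon directly opposite. Everything else in the two drawings is identical.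

The azide is a chain of three nitrogens: N2, N1, N3. N1 in the middle carries the formal positive charge, and N3 at the end carries the formal negative charge. The partner in both members is one alkene: C9 is a bare methylene end, double-bonded to C4, and C4 bears two cyano groups.

Both reactions make the same two new bonds: N2-C4 forms and N3-C9 forms. C4-C9 drops to a single bond, and N2-N1 drops to a single bond. No bond is drawn as breaking. N1 and N3 are joined by a double bond in the azide and in the product. The changed group therefore sits directly on an atom that gains a bond, and it stays on N2 in the product.

Each product is a five-membered ring of three nitrogens and two carbons. Going round it: N2, N1, N3, C9, C4, with C4 closing back to N2. C4 holds both cyano groups, and C9 is a ring methylene.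

The geometries come from B3LYP-D3(BJ)/def2-SVP for both kinds of energy, the harmonic frequencies from the same level; either member's barrier starts from the separated molecules; all barriers here come from one level, B3LYP-D3(BJ)/def2-SVP, in the gas phase; which barrier is the lower is said only for gaps over 1.0 kcal/mol; 298.15 K and 1 atm, ideal gas, are the conditions of the free energies; at the saddle point the two molecules move as one: of two molecules' translation and rotation only one molecule's is left, and the free energy counts that loss where the electronic energy does not.

The trimethylsilyl member's barrier stands at 10.4 kcal/mol and the 4-chlorophenyl member's at 10.6 kcal/mol in electronic energy: the two lie 0.2 kcal/mol apart, too close to call.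

The trimethylsilyl member comes to a barrier of 24.9 kcal/mol in free energy, the 4-chlorophenyl member to one of 23.6 kcal/mol, a gap of 1.3 kcal/mol with the 4-chlorophenyl member as the lower.

From electronic energy to free energy the trimethylsilyl member's barrier moves by +14.5 kcal/mol and the 4-chlorophenyl member's by +13.0 kcal/mol; the gap between the two, counted as the 4-chlorophenyl member's barrier less the trimethylsilyl member's, changes from +0.2 kcal/mol to -1.3 kcal/mol, by 1.5 kcal/mol.

Across 490 counted pairs of 505 reactions in this class, a gap moves by 0.5 kcal/mol in the median where a barrier moves by 13.8 kcal/mol (sizes alone), and by 1.0 kcal/mol or less in eight pairs of ten; of the 278 pairs whose gap is called in electronic energy, the order in free energy is the same in 222, the reverse in none and too close to call in 56; this pair is among those counted.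

Turning to a further pair of the class, take the gap in electronic energy as the estimate of the gap in free energy, usually to within 1.0 kcal/mol; a barrier by itself moves by 13.8 kcal/mol in the median, at least twice as far as a gap (0.5 kcal/mol); how true the harmonic treatment is lies outside these numbers.

This pair's own move of the gap, 1.5 kcal/mol, lies beyond the 1.0 kcal/mol that covers eight cases of ten; too close to call in electronic energy, the pair's order is called in free energy: the 4-chlorophenyl member has the lower barrier.

How often such an estimate holds was counted on some computed cases of the class; for further cases it may hold less often.

Outside that comparison, on the same geometries, the more reliable ωB97M-V/def2-TZVP gives electronic barriers of 17.3 kcal/mol for the trimethylsilyl member and 17.9 kcal/mol for the 4-chlorophenyl member.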